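`CC[C@:6]1(F)[CH:5]=[CH:2][C:1]1=O`

C1-C6 is the one bond that breaks, and no bond forms between separate atoms; in the same step, C1-C2 rises to a double bond, C5-C6 rises to a double bond and C2-C5 drops to a single bond. The whole change is `CC[C@:6]1(F)[CH:5]=[CH:2][C:1]1=O>>CC/[C:6](F)=[CH:5]\[CH:2]=[C:1]=O`.

The reactant, `CC[C@]1(F)C=CC1=O`, is a ketone built on a four-membered ring of carbon atoms, and that ring holds one carbon-carbon double bond. With labels on the reacting atoms it is `CC[C@:6]1(F)[CH:5]=[CH:2][C:1]1=O`. C1 is the carbonyl carbon: it carries the oxygen and has C2 and C6 as its ring neighbours. C2 and C5 are the two alkene carbons of the ring, and each bears one hydrogen and no other group. C6 is the stereogenic centre of the ring, bonded to C1 and C5, and it bears a fluorine atom and an ethyl group. The ethyl group is attached through its methylene carbon. Both substituents of the ring therefore stand on C6, one of the two atoms of the breaking bond.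

The product, `CC/C(F)=C\C=C=O`, is open-chained; with labels it is `CC/[C:6](F)=[CH:5]\[CH:2]=[C:1]=O`. Its four former ring carbons now run in the order C1, C2, C5, C6. C1 stands at one end of this chain, bears no hydrogen and has double bonds to C2 and to the oxygen. C2 and C5 each still carry their hydrogen. C6 stands at the other end, still bearing the fluorine atom and the ethyl group, and it is now an alkene carbon, with its stereocentre gone. As drawn, the ethyl group lies on the same side of the alkene at C5 and C6 as C2, and the fluorine atom lies on the opposite side.

42 reactions that we have computed ourselves make up a card of this reaction's class: each, as drawn, an electrocyclic ring opening of a cyclobutenone to a vinylketene, each with a path that joins its two ends; all of them are computed here along the path that forms the new stereogenic double bond in the (E) form, and have an alkyl group as their varied group. Energies are electronic energies at ωB97M-V/def2-TZVP//B3LYP-D3(BJ)/def2-SVP in the gas phase; a barrier counts from the minimum at the reactant end of the path. From 25.0 kcal/mol to 33.3 kcal/mol run the middle eight tenths of the card's barriers; the median of all is 29.1 kcal/mol. With each member left out in turn, the median of the others misses its barrier by 2.5 kcal/mol on the mean and comes within two kcal/mol for 48% of them. Made without this reaction, the estimate is 29.1 kcal/mol. Calculated, the barrier is 28.5 kcal/mol. This barrier lies inside the span in which eight of ten of the card's barriers lie. The estimate missed by 0.6 kcal/mol, too high; that is smaller than the card's mean error of 2.5 kcal/mol. At the saddle point, C1-C6 measures 2.09 Å to 2.19 Å in eight of ten of the card's reactions, 2.12 Å by the card's estimate and 2.10 Å in the calculation. By how far its bonds have changed, this is a central transition state.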